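`CC(C)(C)Oc1cc[n:8][c:7]([N:6]=[N+:4]=[N-:5])c1`

A: On the left, C7 of a pyridine ring carries the azide chain, N6, N4 and N5 in that sequence, with N6 attached to the ring. The ring neighbour of C7 is the ring nitrogen N8. As drawn, N4 bears a formal positive charge and N5 a formal negative charge. The tert-butoxy group stands on the ring carbon opposite N8, bonded to none of these atoms.

B: Show me both sides of the step.

A: The step as drawn is `CC(C)(C)Oc1cc[n:8][c:7]([N:6]=[N+:4]=[N-:5])c1>>CC(C)(C)Oc1cc[n:8]2[c:7](c1)[n:6][n:4][n:5]2`.

B: Then what has to change?

A: N5, the end of the chain, becomes bonded to N8, and N8-N5 is the new bond. N8 then has three neighbours, and the formal charges of the chain are gone from the drawing. A second ring closes, of five atoms: N8, C7, N6, N4 and N5. The step drawn here, read from left to right, is an azide-tetrazole ring closure.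

B: Where do the structures come from?

A: The saddle point and the minima on both sides were optimised at B3LYP-D3(BJ)/def2-SVP. Every other level here is a single point on those geometries.

B: Two questions are open, then. How high is the barrier at each level, and what reaction energy does each level give?

A: Unless something else is named, an energy here is an electronic energy at B3LYP-D3(BJ)/def2-SVP in the gas phase, and a barrier is counted from the reactant at its lowest located minimum. The calculation gives a barrier in electronic energy above the reactant at its lowest located minimum at B3LYP-D3(BJ)/def2-SVP in the gas phase that comes to 20.0 kcal/mol.

B: And the single point at B3LYP/6-31G(d)?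

A: That single point yields a barrier in electronic energy above the reactant at its lowest located minimum at B3LYP/6-31G(d)//B3LYP-D3(BJ)/def2-SVP in the gas phase that comes to 18.0 kcal/mol.

B: What about ωB97M-V/def2-TZVP?

A: Here the step has a barrier in electronic energy above the reactant at its lowest located minimum at ωB97M-V/def2-TZVP//B3LYP-D3(BJ)/def2-SVP in the gas phase that comes to 19.5 kcal/mol.

B: Now the two sides of the step. What separates them?

A: On the optimised structures the step carries a reaction energy of 1.3 kcal/mol in electronic energy between the separate, relaxed molecules of the two sides at B3LYP-D3(BJ)/def2-SVP in the gas phase. The first single point yields a reaction energy of -1.3 kcal/mol in electronic energy between the separate, relaxed molecules of the two sides at B3LYP/6-31G(d)//B3LYP-D3(BJ)/def2-SVP in the gas phase. The second comes out with a reaction energy of -4.4 kcal/mol in electronic energy between the separate, relaxed molecules of the two sides at ωB97M-V/def2-TZVP//B3LYP-D3(BJ)/def2-SVP in the gas phase.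

B: Back to the barrier. Set against the level of the geometry, what shift comes with the first single point?

A: In electronic energy in the gas phase, the change from B3LYP-D3(BJ)/def2-SVP to B3LYP/6-31G(d)//B3LYP-D3(BJ)/def2-SVP lowers the barrier, counted from the reactant at its lowest located minimum, by 2.0 kcal/mol.

B: And with the second?

A: In electronic energy in the gas phase, the change from B3LYP-D3(BJ)/def2-SVP to ωB97M-V/def2-TZVP//B3LYP-D3(BJ)/def2-SVP moves the barrier, counted from the reactant at its lowest located minimum, by 0.4 kcal/mol, which counts as about the same.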